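`[H]/N=[CH:7]/[N:1](N)[C:2](N)=[C:6](C)C`

The bonds change within a ring of four atoms at the saddle point: N1, C2, C6 and C7. In the reactant `[H]/N=[CH:7]/[N:1](N)[C:2](N)=[C:6](C)C`, C7 is the carbon of the group that carries the imine nitrogen, and it hangs on N1. N1 also bears an amino group and is joined to C2, which is doubly bonded to C6, the carbon with the two methyl groups.

What has to happen to reach `[H]/N=[CH:7]/[C:6](C)(C)/[C:2](N)=[N:1]/N`? C7 leaves N1 and arrives at C6. The bond N1-C7 breaks and the bond C6-C7 forms. Within the same step C2-C6 drops to a single bond and N1-C2 rises to a double bond. The group on C7 has then moved across the three atoms N1, C2 and C6, and C6 ends with four carbon neighbours.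

Where do the structures come from? The saddle point and the minima on both sides of it were optimised at B3LYP-D3(BJ)/def2-SVP in the gas phase. The two other levels are single points on these structures. On the energies, barriers are counted from the minimum at the reactant end of the path; unless something else is named they are given in electronic energy, in the gas phase, at B3LYP-D3(BJ)/def2-SVP.

How does the height of this saddle point depend on the level that is asked? The level with the same name apart from the dispersion term comes next. Set against B3LYP-D3(BJ)/def2-SVP, B3LYP/def2-SVP//B3LYP-D3(BJ)/def2-SVP moves the barrier, counted from the minimum at the reactant end of the path, by 0.1 kcal/mol, which counts as about the same, both in electronic energy in the gas phase.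

And what of the level that has both another functional and another basis set? Set against B3LYP-D3(BJ)/def2-SVP, ωB97M-V/def2-TZVP//B3LYP-D3(BJ)/def2-SVP moves the barrier, counted from the minimum at the reactant end of the path, by 0.7 kcal/mol, which counts as about the same, both in electronic energy in the gas phase.

How high, then, is the barrier itself at each level? The geometry's own level yields a 45.2 kcal/mol barrier in electronic energy above the minimum at the reactant end of the path at B3LYP-D3(BJ)/def2-SVP in the gas phase. The first single point has a 45.3 kcal/mol barrier in electronic energy above the minimum at the reactant end of the path at B3LYP/def2-SVP//B3LYP-D3(BJ)/def2-SVP in the gas phase. The second single point has a 44.5 kcal/mol barrier in electronic energy above the minimum at the reactant end of the path at ωB97M-V/def2-TZVP//B3LYP-D3(BJ)/def2-SVP in the gas phase.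

What separates the two ends of the path? The geometry's own level finds a reaction energy of -1.6 kcal/mol in electronic energy between the minima at the two ends of the path at B3LYP-D3(BJ)/def2-SVP in the gas phase. On the same structures comes a reaction energy of -0.9 kcal/mol in electronic energy between the minima at the two ends of the path at B3LYP/def2-SVP//B3LYP-D3(BJ)/def2-SVP in the gas phase. The remaining level has a reaction energy of -5.5 kcal/mol in electronic energy between the minima at the two ends of the path at ωB97M-V/def2-TZVP//B3LYP-D3(BJ)/def2-SVP in the gas phase.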